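`CC(C)[C@@H:7]([CH:4]=[CH2:2])[N+:5](C)(C)[O-:9]>>CC(C)/[CH:7]=[CH:4]\[CH2:2][O:9][N:5](C)C`

`C[N+:5](C)([C@@H:7](c1ccccc1)[CH:4]=[CH2:2])[O-:9]>>C[N:5](C)[O:9][CH2:2]/[CH:4]=[CH:7]\c1ccccc1`

As drawn, from left to right, either reaction is a [2,3]-Meisenheimer rearrangement of an allylic amine oxide.

The single change between the two structures is the group on C7: the isopropyl member carries an isopropyl group there, the phenyl member a phenyl ring. Each reactant is an overall neutral molecule with separated formal charges, positive on N5 and negative on O9. N5 bears two methyl groups, O9 and C7. C7 is a stereocentre: it bears one hydrogen and the varied group, and it is joined to C4, the inner carbon of a vinyl unit whose terminal methylene carbon is C2. In both reactions C2-O9 forms and C7-N5 breaks, and O9 stays bonded to N5. C2-C4 drops to a single bond and C4-C7 rises to a double bond. The varied group stands directly on a reacting atom, the carbon at which C7-N5 breaks. Each product is an open chain with no formal charges: N5 keeps its two methyl groups and is bonded to O9, O9 to C2, and C2 to C4. The double bond between C4 and C7 is drawn cis, and C7 there bears one hydrogen and the varied group.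

The numbers compared are electronic energies in the gas phase; no lower barrier is named where the two lie within 1.0 kcal/mol; each structure is the one optimised at B3LYP-D3(BJ)/def2-SVP, whatever the level of its energy; either member's barrier starts from the reactant at its lowest located minimum. The isopropyl member comes to a barrier of 15.0 kcal/mol at B3LYP/def2-SVP, the phenyl member to one of 11.8 kcal/mol: the two lie 3.2 kcal/mol apart, and the phenyl member has the lower barrier. For the isopropyl member the barrier at B3LYP-D3(BJ)/def2-SVP is 15.0 kcal/mol, for the phenyl member it is 11.2 kcal/mol; the phenyl member's is the lower by 3.8 kcal/mol. The barriers move by 0.0 kcal/mol for the isopropyl member and by -0.6 kcal/mol for the phenyl member between B3LYP/def2-SVP and B3LYP-D3(BJ)/def2-SVP; the gap, the phenyl member's barrier less the isopropyl member's, goes from -3.2 kcal/mol to -3.8 kcal/mol: a move of 0.6 kcal/mol. Over 196 counted pairs, made of 103 reactions of this class, by size, the median move is 0.6 kcal/mol for a barrier and 0.4 kcal/mol for a gap, and eight gaps of ten move by 0.7 kcal/mol or less; of the 123 pairs with a called gap at B3LYP/def2-SVP the order is the same at B3LYP-D3(BJ)/def2-SVP for 101, the other way round for none and too close to call for 22; this pair is among those counted. For a further pair of this class, what the gap is at B3LYP/def2-SVP serves as the estimate at B3LYP-D3(BJ)/def2-SVP, and eight of ten stay within 0.7 kcal/mol of that; against a gap's 0.4 kcal/mol, a barrier's own median move is 0.6 kcal/mol: more, but not twice as much; the 0.7 kcal/mol comes from the spread of the gaps' moves and says nothing of the error of either level. With 0.6 kcal/mol, the move of this pair's gap lies within the allowance of 0.7 kcal/mol; the order of the two holds, with the phenyl member the lower at B3LYP/def2-SVP as at B3LYP-D3(BJ)/def2-SVP.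

How often such an estimate holds was counted on some computed cases of the class; for further cases it may hold less often.

On the same geometries the more reliable ωB97M-V/def2-TZVP gives barriers of 25.3 kcal/mol for the isopropyl member and 22.9 kcal/mol for the phenyl member.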